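The forecaster in this case had the structures, the bonds that change, the level, the medium and the questions, and it saw no number of the calculation. The reaction it saw is this: `O=[S@:6]1[O:9][CH2:5][CH:4]=[CH:7][C@H:8]1c1ccc(Cl)cc1>>O=[S:6]=[O:9].Clc1ccc(/[CH:8]=[CH:7]/[CH:4]=[CH2:5])cc1`. As drawn, from left to right, this step is a retro-hetero-Diels-Alder loss of sulfur dioxide from a sultine to a diene. The reactant `O=[S@:6]1[O:9][CH2:5][CH:4]=[CH:7][C@H:8]1c1ccc(Cl)cc1` is a ring of six atoms: S6, O9, C5, C4, C7 and C8. S6 bears an exocyclic oxygen, C8 bears the chlorophenyl group, and C5 is a methylene carbon. The drawn ring double bond lies between C4 and C7. C8-S6 and C5-O9 break, which releases sulfur dioxide `O=[S:6]=[O:9]` and leaves the diene `[CH2:5]=[CH:4]/[CH:7]=[CH:8]/c1ccc(Cl)cc1`. As drawn, C8-C7 and C4-C5 rise to double bonds while C7-C4 drops to a single bond, and O9-S6 rises to a double bond.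

From the structures alone, the forecaster reasoned that the two breaking bonds were very different. The forecaster expected the chlorophenyl group to delocalize the radical or cationic character developing at C8 as that bond stretched. C8-S6 should therefore be the more stretched at the transition state, and C5-O9 at the unsubstituted C5 should be stretched less. The forecaster thought the aryl group would lower the barrier by conjugating into the new diene as C8 rehybridized. It judged the overall step favorable because it would gain a stable sulfur dioxide molecule and a conjugated system. That gain should pull the transition state to a central position between reactant and product, despite the uneven stretching of the two bonds.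

Turning to the calculation, energies are given in free energy (low modes after Grimme, 1 atm) at M06-2X/def2-TZVP//B3LYP-D3(BJ)/def2-SVP in the gas phase, unless something else is named, and a barrier is counted from the reactant at its lowest located minimum. For this step it gives a barrier of 21.7 kcal/mol in free energy (low modes after Grimme, 1 atm) above the reactant at its lowest located minimum at M06-2X/def2-TZVP//B3LYP-D3(BJ)/def2-SVP in the gas phase. The blind forecast of 23.0 kcal/mol for the barrier in free energy (low modes after Grimme, 1 atm) above the reactant at its lowest located minimum at M06-2X/def2-TZVP//B3LYP-D3(BJ)/def2-SVP in the gas phase lies 1.3 kcal/mol over the calculated value and counts as a hit. Next comes a reaction energy in free energy (low modes after Grimme, 1 atm) between the separate, relaxed molecules of the two sides at M06-2X/def2-TZVP//B3LYP-D3(BJ)/def2-SVP in the gas phase that comes to -9.0 kcal/mol. The path has a single stage.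

The geometry comes next. The optimised structures show C8-S6 measuring 1.90 Å at the reactant end of the path and C8-S6 measuring 2.37 Å at the transition state. The forecast of 2.60 Å for C8-S6 is 0.23 Å longer than the calculated value. On the oxygen side of the ring, the path has C5-O9 measuring 1.43 Å at the reactant end of the path and C5-O9 measuring 1.89 Å at the transition state. The forecast of 2.15 Å for C5-O9 is 0.26 Å longer than the calculated value.

Bond orders and charges take the description further. The charges are IAO charges and the bond orders are of Wiberg's kind, in the IAO basis, at B3LYP-D3(BJ)/def2-SVP. The bond order of C5-O9 at the transition state, 0.46, is larger than that of C8-S6, 0.34. Within the ring, the saddle point has a bond order of 1.34 for C8-C7 at the transition state, a bond order of 1.36 for C4-C5 and a bond order of 1.48 for C7-C4. The sulfur-oxygen bond in the ring shows a bond order of 1.09 for O9-S6. In the departing fragment, the calculation places 1.23 e on S6 at the reactant end of the path and 1.23 e on S6 at the transition state. For the ring oxygen it places -0.56 e on O9 at the reactant end of the path and -0.66 e on O9 at the transition state.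

What remains is the position of the saddle point along the path. C8-S6 has made 59% of its change in bond order, and C5-O9 has made 52% of its change in bond order. The two breaking bonds have made 55% of their change in bond order on average, with a synchronicity of 0.94 at the transition state. The blind forecast that the transition state would be central holds: the transition state is central.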